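What must be known before any barrier here deserves belief? Start with the drawing: `[CH:6]#[N+:1][CH2-:5].C1CC([CH:9]=[CH2:8])C1>>C1CC([C@H:9]2[CH:6]=[N:1][CH2:5][CH2:8]2)C1`. On the left, C6 carries one hydrogen and is triply bonded to N1, which bears the formal plus charge. C5, on the other side of N1, is a methylene end with the formal minus charge. In the alkene, C8 is a bare methylene end, while C9 carries one hydrogen and a four-membered carbon ring. That ring stands on a reacting atom, and the drawing leaves it intact on the right.

Which bonds have to change? C6-C9 forms, C5-C8 forms, C6-N1 drops to a double bond, and C9-C8 drops to a single bond. The new ring on the right has five members: C9, C6, N1, C5 and C8. The step drawn here, read from left to right, is a 1,3-dipolar cycloaddition of a nitrile ylide to an alkene.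

A drawing holds no energy. What has to be asked next is where the saddle point lies, and at which level that claim was made. The saddle point and the minima on both sides were optimised at B3LYP-D3(BJ)/def2-SVP in gas phase; every other level named here enters as a single point on those structures. How high is the barrier? And how much does that number depend on the level chosen?

Here the level is B3LYP-D3(BJ)/def2-SVP in the gas phase, energies are told in electronic energy and a barrier is measured from the separated molecules, save where something else is named. On that footing the calculation finds a barrier that comes to 4.5 kcal/mol in electronic energy above the separated molecules at B3LYP-D3(BJ)/def2-SVP in the gas phase. A sceptic changes one thing at a time, and the basis set comes up next: this single point returns a barrier that comes to 3.3 kcal/mol in electronic energy above the separated molecules at B3LYP-D3(BJ)/6-31G(d)//B3LYP-D3(BJ)/def2-SVP in the gas phase. Now take the other functional, keeping the basis set of the geometry, which brings a barrier that comes to 6.6 kcal/mol in electronic energy above the separated molecules at ωB97X-D/def2-SVP//B3LYP-D3(BJ)/def2-SVP in the gas phase. That functional with its remaining basis set yields a barrier that comes to 7.0 kcal/mol in electronic energy above the separated molecules at ωB97X-D/6-311+G(d,p)//B3LYP-D3(BJ)/def2-SVP in the gas phase.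

What separates the two sides of the drawing? The geometry's own level has a -70.3 kcal/mol reaction energy in electronic energy between the separate, relaxed molecules of the two sides at B3LYP-D3(BJ)/def2-SVP in the gas phase. The next single point brings a -74.0 kcal/mol reaction energy in electronic energy between the separate, relaxed molecules of the two sides at B3LYP-D3(BJ)/6-31G(d)//B3LYP-D3(BJ)/def2-SVP in the gas phase. The other functional then supplies a -79.7 kcal/mol reaction energy in electronic energy between the separate, relaxed molecules of the two sides at ωB97X-D/def2-SVP//B3LYP-D3(BJ)/def2-SVP in the gas phase, and its remaining basis set supplies a -77.4 kcal/mol reaction energy in electronic energy between the separate, relaxed molecules of the two sides at ωB97X-D/6-311+G(d,p)//B3LYP-D3(BJ)/def2-SVP in the gas phase.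

One question remains open: by how much does each barrier differ from the one at the geometry's own level? Take the levels in the same order. Set against B3LYP-D3(BJ)/def2-SVP, B3LYP-D3(BJ)/6-31G(d)//B3LYP-D3(BJ)/def2-SVP lowers the barrier, counted from the separated molecules, by 1.2 kcal/mol; both barriers are in electronic energy in the gas phase. Next, set against B3LYP-D3(BJ)/def2-SVP, ωB97X-D/def2-SVP//B3LYP-D3(BJ)/def2-SVP raises the barrier, counted from the separated molecules, by 2.1 kcal/mol; both barriers are in electronic energy in the gas phase. Finally, set against B3LYP-D3(BJ)/def2-SVP, ωB97X-D/6-311+G(d,p)//B3LYP-D3(BJ)/def2-SVP raises the barrier, counted from the separated molecules, by 2.5 kcal/mol; both barriers are in electronic energy in the gas phase.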